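The question is which bonds change when this amine borane meets this ketone, what barrier the calculation gives for the step, and what margin a further step of its class needs. In `C[C:4](c1cc(F)cc(F)c1)=[O:2]`, the carbonyl carbon C4 carries a methyl group and a phenyl ring with fluorine at both meta positions, and it is double-bonded to O2. In `[BH3-:6][NH3+:3]`, B6 and N3 are bonded to each other; B6 bears a formal negative charge and three hydrogens, H6 among them, while N3 bears a formal positive charge and three hydrogens, H3 among them. The products as drawn are `[BH2:6][NH2:3]` and `C[C@@H:4](c1cc(F)cc(F)c1)[OH:2]`. As drawn, from left to right, this step is a transfer of two hydrogens from an amine borane to a carbonyl group. H6 passes from B6 to C4: the B6-H6 bond breaks and the H6-C4 bond forms. H3 passes from N3 to O2: the H3-N3 bond breaks and the H3-O2 bond forms. C4-O2 drops to a single bond, and O2 becomes a hydroxyl oxygen. In the product, C4 is drawn as a stereocentre with one defined configuration. B6 and N3 each carry two hydrogens there and are drawn with no formal charge. The zero of every barrier is the separated molecules; no structure was relaxed in a solvent model: each such model acts on the gas-phase geometries as they are; barriers are told in electronic energy, at B3LYP-D3(BJ)/def2-SVP. The barrier of this step is 2.1 kcal/mol in the gas phase, 7.5 kcal/mol in a conductor-like polarizable continuum model of toluene; the shift with the change of medium is +5.4 kcal/mol. Across the 62 steps counted in this class, a median shift of +5.3 kcal/mol is found, and a span of +4.6 kcal/mol to +5.9 kcal/mol for eight of ten; this step, itself counted, lies within that span. When a further step of the class is taken up, the class's rule gives that step's barrier in the conductor-like model of toluene as the one in the gas phase plus 5.3 kcal/mol, the margin being 0.7 kcal/mol, the farthest that the span runs from its median; the margin tells how well the one medium's barrier can stand in for the other's, nothing on the continuum model's accuracy. This step's barrier by the rule is 2.1 kcal/mol plus 5.3 kcal/mol, which is 7.4 kcal/mol; the barrier computed in the conductor-like model of toluene is 7.5 kcal/mol, a distance of 0.1 kcal/mol, inside the margin; had nothing been added, 5.4 kcal/mol would lie between the two.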